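The path starts at a five-membered ring, `O=[c:8]1[o:3][cH:7][cH:2][nH:1]1`. C8 carries the exocyclic oxygen and is bonded to O3 and N1 in the ring; O3 is bonded to C7, C7 to C2, and C2 to N1. H2 is the hydrogen on C2, and C7 and N1 each carry a hydrogen of their own. The reaction as drawn is `O=[c:8]1[o:3][cH:7][cH:2][nH:1]1>>[CH2:7]=[C:2]=[NH:1].O=[C:8]=[O:3]`.

Set the two sides against each other. Three bonds break: C8-N1 and C7-O3 in the ring, and C2-H2. One bond forms, C7-H2, so H2 passes from C2 to C7. On the product side N1-C2 and C8-O3 are double bonds, and the ring atoms are shared out between `[CH2:7]=[C:2]=[NH:1]` and `O=[C:8]=[O:3]`: C7, C2 and N1 in the one, C8 and O3 in the other. The level is B3LYP-D3(BJ)/def2-SVP in the gas phase and the energies are given in electronic energy, unless something else is named; a barrier is counted from the minimum at the reactant end of the path. The bond orders are of Wiberg's kind, in the IAO basis.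

Start with the ring atoms C8, N1, O3 and C7, and with H2, which has C2 as its partner on the reactant side and C7 on the product side: at 25% of the stretch of the path in which the bonds change the electronic energy at B3LYP-D3(BJ)/def2-SVP in the gas phase is 60.4 kcal/mol above the minimum at the reactant end of the path, with C7-H2 at 2.14 Å (bond order 0.01), C2-H2 at 1.10 Å (0.91), C8-N1 at 2.03 Å (0.50), C7-O3 at 1.62 Å (0.75).

How do the two ring bonds stand against C2-H2 along the path: do they change with it, or one after the other? Along the path C2-H2 lags behind C8-N1, and along the path C2-H2 lags behind C7-O3. In the same terms, C8-N1 reaches half of its change at 21% of the stretch of the path in which the bonds change, and C7-O3 reaches half of its change at 39% of that stretch.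

And the two bonds to H2, C2-H2 and C7-H2: does one of them move on its own, or do they go as a pair? Along the path C2-H2 and C7-H2 change together. For the two of them, C7-H2 reaches half of its change at 89% of the stretch of the path in which the bonds change, and C2-H2 reaches half of its change at 87% of that stretch. Along the path the bonds change in one stage.

Where does the transition state lie for this passage of H2 from C2 to C7? The transition state lies at 74% of the stretch of the path in which the bonds change.

How far have C8-N1 and C7-O3 come there, set against C2-H2? At the transition state, C8-N1 is further along than C2-H2, and at the transition state, C7-O3 is further along than C2-H2. Over all the changing bonds, judged by how far the bond changes have come at the transition state, 55% on average (under 40% early, over 60% late), the transition state is central; the per cent of the stretch says where it lies on the way, which is another measure.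

Turn again to C7-H2, C2-H2, C8-N1 and C7-O3: at 75% of the stretch of the path in which the bonds change the electronic energy at B3LYP-D3(BJ)/def2-SVP in the gas phase is 82.7 kcal/mol above the minimum at the reactant end of the path, with C7-H2 at 1.81 Å (bond order 0.15), C2-H2 at 1.15 Å (0.76), C8-N1 at 2.73 Å (0.04), C7-O3 at 2.37 Å (0.10). The point at 75% of that stretch is not the path's end: its energy stands 69.5 kcal/mol above the minimum at the product end of the path. The whole step carries a 13.2 kcal/mol reaction energy in electronic energy between the minima at the two ends of the path at B3LYP-D3(BJ)/def2-SVP in the gas phase.

How high is the barrier that H2 and the ring atoms have to cross on this path? The calculation gives an 82.7 kcal/mol barrier in electronic energy above the minimum at the reactant end of the path at B3LYP-D3(BJ)/def2-SVP in the gas phase, and beside it stands an 81.3 kcal/mol barrier in electronic energy above the minimum at the reactant end of the path at ωB97M-V/def2-TZVP//B3LYP-D3(BJ)/def2-SVP in the gas phase.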